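Each end of this carbon chain carries a methyl group and an amino group, and a hydroxyl group sits on the carbon next to one end: `C/[C:2](N)=[CH:9]/[C:8](O)=[C:4](\C)N>>C[C@@:2]1(N)[CH:9]=[C:8](O)[C@:4]1(C)N`. A carbon-carbon bond forms, a carbon-carbon single bond becomes a double bond and two carbon-carbon double bonds become single bonds: this pattern the step shares with the other members of its class, steps that start from one molecule, all from a public data set, all recomputed at one level. Membership goes by the changing bonds and by which of them share an atom, not by what else the molecule bears; the largest member has 10 non-hydrogen atoms.

The starting molecule is an open-chain diene with four carbons in a row, C2, C9, C8 and C4, and it is neutral as drawn, with no formal charge on any atom. C2-C9 and C8-C4 are its two double bonds, each drawn with a defined geometry, and C8-C9 is the single bond between them. C2 holds a methyl group and an amino group, and C4 holds the same pair. Of the two inner carbons, C8 holds the hydroxyl group and C9 holds one hydrogen. The new bond is C2-C4, which joins the two ends of the chain. C2-C9 drops to a single bond. C8-C4 drops to a single bond. C8-C9 rises to a double bond. At the saddle point the reacting atoms form a ring of four atoms. The product is a cyclobutene, in which C2 and C4 are neighbouring ring carbons, each bearing a methyl group and an amino group and each drawn as a stereocentre.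

B3LYP-D3(BJ)/def2-SVP, gas phase, for energies, geometries and harmonic frequencies alike; in this class one molecule passes through the saddle point, and both barriers count from the minimum at the reactant end of the path. No vibration is ever at rest; what all of them keep at absolute zero is the zero-point energy, and its change enters the barrier. This step's barrier goes from 48.4 kcal/mol in electronic energy to 46.7 kcal/mol with zero-point energy: by -1.7 kcal/mol. Counted over 344 of the class's steps, the correction has a median of -1.3 kcal/mol; the middle four fifths reach from -1.8 kcal/mol to -0.8 kcal/mol; the step told here lies inside that range. A margin of 0.5 kcal/mol around the electronic barrier less 1.3 kcal/mol took in at least four in five of these steps: keep it for a further step. 48.4 kcal/mol less 1.3 kcal/mol leaves 47.1 kcal/mol; computed: 46.7 kcal/mol; the gap, 0.4 kcal/mol, lies inside the margin.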